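`CC(C)(C)[CH:7]=[C:5]=O.CC(C)[CH:2]=[O:3]>>CC(C)[C@H:2]1[C@H:7](C(C)(C)C)[C:5](=O)[O:3]1`

`O=[C:5]=[CH:7]F.CC(C)[CH:2]=[O:3]>>CC(C)[C@H:2]1[C@H:7](F)[C:5](=O)[O:3]1`

The two reactions drawn here belong to one class: read from left to right, each is a [2+2] cycloaddition of a ketene with a carbonyl compound to a beta-lactone.

Same in both: the aldehyde partner, isobutyraldehyde, with carbonyl carbon C2, carbonyl oxygen O3 and an isopropyl group on C2. Also the same: a ketene core, with central carbon C5 carrying the terminal oxygen and end carbon C7 carrying one hydrogen. Bond changes are shared too, so I only need them once. C7-C2 forms, joining the ketene's end carbon to the aldehyde carbon. C5-O3 forms, joining the ketene's central carbon to the aldehyde oxygen. C7-C5 drops to a single bond, and C2-O3 drops to a single bond. No bond is drawn as breaking outright.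

The one thing changed is the group on C7: the tert-butyl member has a tert-butyl group there, the fluoro member a fluoro group. Note the position: C7 is itself a reacting atom, one that gains a bond, so the varied group sits directly on it.

Each product is a four-membered ring of three carbons and one oxygen. In it, C5 keeps its terminal oxygen as the lactone carbonyl, C2 keeps the isopropyl group, and C7 keeps the varied group.

One set of geometries, from B3LYP-D3(BJ)/def2-SVP, serves both levels; gaps of 1.0 kcal/mol or less are left uncalled; electronic energy and the gas phase hold for every barrier here; for either member a barrier is the height above the separated molecules.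

The barriers at B3LYP-D3(BJ)/def2-SVP are 18.8 kcal/mol for the tert-butyl member and 8.0 kcal/mol for the fluoro member; the fluoro member's is the lower by 10.8 kcal/mol.

For the tert-butyl member the barrier at ωB97M-V/def2-TZVP is 22.3 kcal/mol, for the fluoro member it is 11.3 kcal/mol: the two lie 11.0 kcal/mol apart, and the fluoro member has the lower barrier.

The tert-butyl member's barrier moves by +3.5 kcal/mol from B3LYP-D3(BJ)/def2-SVP to ωB97M-V/def2-TZVP, the fluoro member's by +3.3 kcal/mol; with its sign, as the fluoro member's barrier less the tert-butyl member's, the gap reads -10.8 kcal/mol and then -11.0 kcal/mol: a move of 0.2 kcal/mol.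

Over 461 counted pairs, made of 357 reactions of this class, by size, the median move is 4.7 kcal/mol for a barrier and 0.7 kcal/mol for a gap, and eight gaps of ten move by 1.5 kcal/mol or less; 338 of the pairs have a gap that is called at B3LYP-D3(BJ)/def2-SVP: at ωB97M-V/def2-TZVP the order is kept in 306 of these, turned round in 4 and too close to call in 28; this pair is one of those counted.

Where a further pair of the class comes in, the estimate of the gap at ωB97M-V/def2-TZVP is the gap at B3LYP-D3(BJ)/def2-SVP, to within 1.5 kcal/mol in eight cases of ten; against a gap's 0.7 kcal/mol, a barrier's own median move is 4.7 kcal/mol: twice as much or more; what is counted is how the change of level carries through a pair, not the error of either level.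

Here the gap moves by 0.2 kcal/mol and so lies within the 1.5 kcal/mol that eight of ten keep; and the order stands: the lower barrier is the fluoro member's at B3LYP-D3(BJ)/def2-SVP and at ωB97M-V/def2-TZVP.

How often such an estimate holds was counted on some computed cases of the class; for further cases it may hold less often.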